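Start with what the drawing will vouch for and nothing else: `O=[C:6]1[CH:9]=[C:7](c2ccccc2)[C@H:5]1c1cccnc1>>O=[C:6]=[CH:9]/[C:7](c1ccccc1)=[CH:5]\c1cccnc1`. On the left lies a four-membered ring of C6, C9, C7 and C5. C6 is the carbonyl carbon and bears the oxygen. C9 bears one hydrogen and stands next to C6. C7 carries the phenyl group, and C5, the saturated ring carbon, carries one hydrogen and the pyridyl ring. So the two aryl rings sit on neighbouring ring atoms, C7 and C5, and C5 is also bonded to C6.

As drawn, from left to right, this step is an electrocyclic ring opening of a cyclobutenone to a vinylketene.

Reading across the arrow, C6-C5 breaks. C6-C9 rises to a double bond, C7-C5 rises to a double bond, and C9-C7 drops to a single bond. On the right the four-membered ring is gone, and C6 still bears the oxygen.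

The forecaster expected a path in one stage through a single transition state, because only one bond would be cleaved and the pi system would simply reorganize. The forecaster reasoned that the barrier should start from a typical value for the unsubstituted ring and should come down through conjugation of the pyridyl ring on C5 with the twisting carbon. The forecaster concluded that roughly balanced energies at the two ends and incomplete bond stretching at the saddle point would place the transition state centrally.

Now the calculation. For what follows, unless something else is named, an energy here is an electronic energy at B3LYP-D3(BJ)/def2-SVP in the gas phase, and a barrier is counted from the minimum at the reactant end of the path. By bond order is meant the Wiberg bond order in the IAO basis.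

Where does C6-C5 stand near the start of the stretch? 5% into the stretch of the path in which the bonds change, the electronic energy at B3LYP-D3(BJ)/def2-SVP in the gas phase stands at 10.2 kcal/mol above the minimum at the reactant end of the path; C6-C5 is 1.68 Å long (bond order 0.81). C6 and C5 are the atoms to keep watching.

Can C6-C5 be pinned to one place on the stretch? C6-C5 is half changed at 47% of the stretch of the path in which the bonds change.

Where on that stretch is the saddle point itself? The transition state lies at 55% of that stretch. As for its character, the blind forecast that the transition state would be central does not hold: judged by how far the bond change has come at the transition state, 61% (under 40% early, over 60% late), the transition state is late; the per cent of the stretch says where it lies on the way, which is another measure.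

How high is that pass, then? The calculation returns a barrier of 28.4 kcal/mol in electronic energy above the minimum at the reactant end of the path at ωB97M-V/def2-TZVP//B3LYP-D3(BJ)/def2-SVP in the gas phase. Beside it stands a barrier of 24.5 kcal/mol in electronic energy above the minimum at the reactant end of the path at B3LYP-D3(BJ)/def2-SVP in the gas phase. The blind forecast of 24.0 kcal/mol for the barrier in electronic energy above the minimum at the reactant end of the path at B3LYP-D3(BJ)/def2-SVP in the gas phase came out 0.5 kcal/mol too low, which counts as a hit.

Does the profile split into separate events? The blind forecast that the path would run in one stage holds: the path has a single stage.

What remains of C6-C5 on the far side of the saddle point? 95% into the stretch of the path in which the bonds change, the electronic energy at B3LYP-D3(BJ)/def2-SVP in the gas phase stands at 16.2 kcal/mol above the minimum at the reactant end of the path; C6-C5 is 2.51 Å long (bond order 0.10). The point at 95% of that stretch is not the path's end: its energy stands 15.9 kcal/mol above the minimum at the product end of the path. The calculation gives a reaction energy of 0.3 kcal/mol in electronic energy between the minima at the two ends of the path at B3LYP-D3(BJ)/def2-SVP in the gas phase.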